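Bonds to make and break, read off `C[Si](C)(C)[C:4]#[CH:6].C[S:9][OH:8]>>C[Si](C)(C)[C:4](=[CH2:6])[S@:9](C)=[O:8]`: C6-H8 and C4-S9 are new on the product side, and O8-H8 is gone. As drawn, from left to right, this step is a syn addition of a sulfenic acid to an alkyne over five centres, giving the vinyl sulfoxide. On the left stands `[CH:6]#[C:4][Si](C)(C)C`, a terminal alkyne: C4 carries the trimethylsilyl group, and C6 carries one hydrogen of its own. Its partner is the sulfenic acid `C[S:9][OH:8]`, a short chain with a methyl group on S9, S9 singly bonded to O8, and O8 bearing H8. On the right stands the vinyl sulfoxide `[CH2:6]=[C:4]([S@:9](C)=[O:8])[Si](C)(C)C`, one molecule holding the atoms of both partners. C6 is a methylene end with two hydrogens, the former H8 among them, and C6-C4 is drawn as a double bond where the alkyne has a triple bond. C4 is an alkene carbon bearing silicon and sulfur. S9 bears the methyl group, C4 and O8, with the sulfur-oxygen link drawn double, and the drawing gives S9 a defined configuration. The geometries come from B3LYP-D3(BJ)/def2-SVP and stay the same at both levels; the comparison is of electronic energies in the gas phase; a reaction energy is the difference between the separate, relaxed molecules of the two sides. From B3LYP-D3(BJ)/def2-SVP to ωB97M-V/def2-TZVP this step's reaction energy goes from -23.3 kcal/mol to -25.2 kcal/mol: the reaction energy shifts by -1.9 kcal/mol. In this class, with 339 steps counted, the shift has a median of -4.4 kcal/mol, eight of ten from -5.1 kcal/mol to -2.8 kcal/mol; among those counted, this step lies over that span. As to a further step of the class, its reaction energy at B3LYP-D3(BJ)/def2-SVP less 4.4 kcal/mol stands for the one at ωB97M-V/def2-TZVP; 1.6 kcal/mol is the margin (how far that span reaches from its median); it is the shift's spread that the margin measures: how near either level comes to the true value is another matter. Worked on this step, -23.3 kcal/mol less 4.4 kcal/mol makes -27.7 kcal/mol, where ωB97M-V/def2-TZVP gives -25.2 kcal/mol; the two values lie 2.5 kcal/mol apart, outside the margin; without the median shift the two values lie 1.9 kcal/mol apart: on this step the rule widens the gap.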